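The reactant `C[C@@]12[CH2:8][O:5][C@@H]1C2` is a bicyclic ether. Its oxygen O5 belongs to a four-membered ring, and that ring shares one edge with a cyclopropane. C8 is the methylene carbon of the ether ring. On one side it is bonded to O5, on the other to the quaternary carbon that carries the methyl group and sits at the ring fusion. C8 holds two hydrogen atoms, H8a and H8b.

Which bonds must change? With labels the step is `C[C@]12C[C@H]1[O:5][CH2:8]2>>C[C@]12C[C@H]1[O+:5]=[C-:8]2.[H][H]`. Both hydrogen atoms leave the same carbon: C8-H8a breaks, C8-H8b breaks, and H8a-H8b forms, so that a hydrogen molecule `[H][H]` is set free. The carbon skeleton and both rings stay as they were.

What remains on C8? In the product `C[C@]12C[C@H]1[O+:5]=[C-:8]2` this carbon has only two neighbours, O5 and the quaternary carbon. It is drawn with a negative formal charge, O5 with a positive one, and O5-C8 rises to a double bond.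

What does the saddle point look like? The reacting atoms C8, H8a and H8b form a ring of three atoms there. This saddle point and the minima on both sides of it were optimised at B3LYP-D3(BJ)/def2-SVP, and every other level named below is a single point on those geometries.

Three questions are open now. How high is the barrier for removing two hydrogen atoms from one carbon next to oxygen? What does the product pair cost against the reactant? By how much does the barrier move when the level changes while the geometries stay?

A convention comes ahead of the energies: barriers are counted from the minimum at the reactant end of the path; unless something else is named they are given in electronic energy, in the gas phase, at B3LYP-D3(BJ)/def2-SVP.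

How high is the barrier? The calculation gives the following: with the saddle point and the minima on both sides kept as optimised at B3LYP-D3(BJ)/def2-SVP, the barrier in electronic energy above the minimum at the reactant end of the path in the gas phase comes to 89.8 kcal/mol at B3LYP/def2-SVP, 95.6 kcal/mol at M06-2X/def2-TZVP, 92.9 kcal/mol at ωB97M-V/def2-TZVP and 89.3 kcal/mol at B3LYP-D3(BJ)/def2-SVP.

What does the reaction cost between its two end points? At the geometry's own level the calculation gives a reaction energy of 78.4 kcal/mol in electronic energy between the minima at the two ends of the path at B3LYP-D3(BJ)/def2-SVP in the gas phase. The same functional taken by itself gives a reaction energy of 77.8 kcal/mol in electronic energy between the minima at the two ends of the path at B3LYP/def2-SVP//B3LYP-D3(BJ)/def2-SVP in the gas phase. The next functional gives a reaction energy of 77.3 kcal/mol in electronic energy between the minima at the two ends of the path at M06-2X/def2-TZVP//B3LYP-D3(BJ)/def2-SVP in the gas phase. The third gives a reaction energy of 75.2 kcal/mol in electronic energy between the minima at the two ends of the path at ωB97M-V/def2-TZVP//B3LYP-D3(BJ)/def2-SVP in the gas phase.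

How does each barrier stand against that of the geometry's own level? According to the calculation, going from B3LYP-D3(BJ)/def2-SVP to B3LYP/def2-SVP//B3LYP-D3(BJ)/def2-SVP, in electronic energy in the gas phase, moves the barrier, counted from the minimum at the reactant end of the path, by 0.5 kcal/mol, which counts as about the same. For the second of the other levels, going from B3LYP-D3(BJ)/def2-SVP to M06-2X/def2-TZVP//B3LYP-D3(BJ)/def2-SVP, in electronic energy in the gas phase, raises the barrier, counted from the minimum at the reactant end of the path, by 6.3 kcal/mol. For the third, going from B3LYP-D3(BJ)/def2-SVP to ωB97M-V/def2-TZVP//B3LYP-D3(BJ)/def2-SVP, in electronic energy in the gas phase, raises the barrier, counted from the minimum at the reactant end of the path, by 3.6 kcal/mol.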